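Bonds to make and break in `C[C:3]#[N+:6][N-:5]/[C:9](C)=[N:8]/c1cccc(F)c1>>C[c:3]1[n:6][n:5][c:9](C)[n:8]1-c1cccc(F)c1`: C3-N8 is the one to make, and none is drawn as broken. The step drawn here, read from left to right, is a ring closure of an N-imidoyl nitrile imine to a 4H-1,2,4-triazole.

Notes on the left side. This is an open chain with a single ring, the aryl group at its far end. C3 carries a methyl group and is triple-bonded to N6, which bears the formal plus charge. N6 is bonded to N5, which bears the formal minus charge. N5 is bonded to C9. C9 carries the second methyl group and is double-bonded to N8, and N8 carries a phenyl ring with fluorine meta to the nitrogen.

Notes on the right side. This is a neutral molecule with a new five-membered ring of two carbons and three nitrogens, joined to the fluorophenyl ring through a ring nitrogen. C3-N8 closes that ring, linking the methyl-bearing end carbon of the chain to the aryl-bearing nitrogen. N8 now has three single bonds: to C3, to C9 and to its aryl group. Writing the product with localised double bonds, N5-C9 rises to a double bond, C9-N8 drops to a single bond, and C3-N6 goes from triple to double. Both formal charges are gone.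

Reaction energies are differences between the reactant and the product, each at its lowest located minimum; one set of geometries, optimised at B3LYP-D3(BJ)/def2-SVP, serves both levels; the comparison is of electronic energies in the gas phase. For this step the calculation gives a reaction energy of -50.5 kcal/mol at B3LYP-D3(BJ)/def2-SVP and of -49.3 kcal/mol at B3LYP-D3(BJ)/def2-TZVP: a shift of +1.2 kcal/mol. For this class (33 counted steps), the same change of level shifts the reaction energy by +1.2 kcal/mol in the median, by +1.0 kcal/mol to +2.2 kcal/mol in eight of ten; this step is among those counted and lies inside that span. For a further step in this class, add 1.2 kcal/mol to its reaction energy at B3LYP-D3(BJ)/def2-SVP to estimate the one at B3LYP-D3(BJ)/def2-TZVP, with a margin of 1.0 kcal/mol, that span's farthest reach from its median; such a margin covers the move from one level to the other and says nothing of the error left at the second. Worked on this step, -50.5 kcal/mol plus 1.2 kcal/mol makes -49.3 kcal/mol: the value at B3LYP-D3(BJ)/def2-TZVP, to the tenth. This step's reaction energy is better taken from ωB97M-V/def2-TZVP, which on the same geometries gives -57.6 kcal/mol.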